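`N#CC[C:9]#[N+:5][S-:7].C[C:8]1=[CH:6]CCC1=O`

Two bonds have to be made, C9-C8 and S7-C6, in `N#CC[C:9]#[N+:5][S-:7].C[C:8]1=[CH:6]CCC1=O>>C[C@:8]12C(=O)CC[C@H:6]1[S:7][N:5]=[C:9]2CC#N`. I count no bond that has to break outright. C8-C6 drops to a single bond. C9-N5 is drawn triple on the left and double on the right.

As drawn, from left to right, this step is a 1,3-dipolar cycloaddition of a nitrile sulfide to an alkene.

Now I read the partners. In the nitrile sulfide, C9 carries the cyanomethyl group, and N5 stands between C9 and S7. The formal plus charge sits on N5, the formal minus charge on S7. In the alkene, C8 carries the methyl group and is bonded to the ketone carbon. C6 carries one hydrogen and is bonded to a methylene carbon of the ring. The ring of the alkene has five atoms. The drawn product has two fused five-membered rings. There S7 sits between N5 and C6, and C8 has four carbon neighbours. The cyano group and the ketone group stay as drawn.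

What is open? How high is the barrier, where does the transition state lie, and where along the path does each new bond make its change?

I fix my terms. Unless something else is named, an energy here is an electronic energy at B3LYP-D3(BJ)/def2-SVP in the gas phase, and a barrier is counted from the complex of the two partners. By bond order is meant the Wiberg bond order in the IAO basis, by charge the IAO charge.

I look at C9-C8 and S7-C6. At 23% of the stretch of the path in which the bonds change the electronic energy at B3LYP-D3(BJ)/def2-SVP in the gas phase is 9.5 kcal/mol above the complex of the two partners, with C9-C8 at 2.50 Å (bond order 0.10), S7-C6 at 2.73 Å (0.18).

How high is the top of the path? The calculation gives an 11.8 kcal/mol barrier in electronic energy above the complex of the two partners at B3LYP-D3(BJ)/def2-SVP in the gas phase. Right beside it stands a 13.8 kcal/mol barrier in electronic energy above the complex of the two partners at ωB97M-V/def2-TZVP//B3LYP-D3(BJ)/def2-SVP in the gas phase.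

Where does the transition state lie? The transition state comes at 41% of the stretch of the path in which the bonds change. Judged by how far the bond changes have come, the transition state is early.

How many stages does the path have? The path has a single stage.

At which point of the stretch does each new bond reach the midpoint of its change? C9-C8 reaches half of its change at 57% of the stretch of the path in which the bonds change, and S7-C6 reaches half of its change at 52% of that stretch.

I look at C9-C8 and S7-C6 once more. At 100% of the stretch of the path in which the bonds change the electronic energy at B3LYP-D3(BJ)/def2-SVP in the gas phase is 23.0 kcal/mol below the complex of the two partners, with C9-C8 at 1.59 Å (bond order 0.91), S7-C6 at 2.02 Å (0.90).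

At 100% of that stretch the path is not yet at its end: the energy there lies 8.3 kcal/mol above the minimum at the product end of the path. For the whole step I take a -31.3 kcal/mol reaction energy in electronic energy between the minima at the two ends of the path at B3LYP-D3(BJ)/def2-SVP in the gas phase. On the same geometries the more reliable ωB97M-V/def2-TZVP gives this step a reaction energy of -41.6 kcal/mol.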